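Which bonds change in the step `C[B:6](C)[CH2:1][C:8](C1CC1)=[O:9]>>C[B:6](C)[O:9][C:8](C1CC1)=[CH2:1]`, and what barrier does the calculation give for it?

B6-O9 has to be made and B6-C1 has to be broken, and in the same step C1-C8 rises to a double bond and C8-O9 drops to a single bond. As drawn, from left to right, this step is a 1,3-shift of boron from carbon to oxygen in an alpha-boryl ketone.

The reactant is a neutral ketone. Its carbonyl carbon C8 is double bonded to O9 and bears two carbon substituents: a cyclopropyl group, which holds the molecule's one three-membered ring, and the methylene carbon C1. C1 carries two hydrogens, and its remaining bond goes to B6. B6 is a three-coordinate boron with two methyl groups as its other neighbours, and it carries no formal charge. O9 is bound to C8 alone. The four reacting atoms therefore form a chain, B6, C1, C8, O9, with boron at one end and oxygen at the other. C1 and C8 separate B6 from O9 along this chain, and no bond joins the two in the reactant.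

The two methyl groups on boron, the two hydrogens on C1 and the cyclopropyl group stay where they are, and none of their bonds is among those that change.

New in the product are the boron-oxygen bond and the carbon-carbon double bond: C1 is now a methylene end, and O9 now bridges C8 and B6. Boron remains three-coordinate, with one oxygen and two carbons as neighbours.

Gas phase, electronic energies, barriers from the reactant at its lowest located minimum; the geometries come from B3LYP-D3(BJ)/def2-SVP. From B3LYP-D3(BJ)/def2-SVP to ωB97M-V/def2-TZVP this step's barrier goes from 11.1 kcal/mol to 9.4 kcal/mol: by -1.7 kcal/mol. For that change the class's median is -1.8 kcal/mol over 41 steps computed alike; eight of ten lie between -2.7 kcal/mol and -0.8 kcal/mol; this step lies inside that span. The barrier at B3LYP-D3(BJ)/def2-SVP with the class's median added came within 1.0 kcal/mol of the barrier at ωB97M-V/def2-TZVP in eight of ten or more of these steps: allow for as much on a next step of the class. For this step too the sum came within the allowance: 9.3 kcal/mol, 0.1 kcal/mol from its barrier at ωB97M-V/def2-TZVP; taken as it is, the barrier at B3LYP-D3(BJ)/def2-SVP misses that at ωB97M-V/def2-TZVP by 1.7 kcal/mol; this step is itself among the 41 steps counted.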